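A student asks: which bond forms and which breaks in `[Pd+:3](<-[OH:6][B-:4](O)(O)[c:1]1ccc(F)cc1)(<-[P:2](C)(C)c1ccccc1)[c:5]1c(ccc(c1)NC(=O)c1ocnc1C)N1C(=O)c2ccccc2C1=O>>[Pd:3]([c:1]1ccc(F)cc1)([c:5]1cc(NC(c2c(C)nco2)=O)ccc1N1C(=O)c2c(cccc2)C1=O)(<-[OH:6][B:4](O)O)<-[P:2](C)(C)c1ccccc1`? C1 leaves B4 for Pd3. The step is an aryl transfer from boron to palladium (a transmetalation). Pd3 carries O6, P2 and C5, and C5 belongs to an aryl ring with a phthalimide nitrogen on the neighbouring carbon and an amide further round. The phosphine is dimethylphenylphosphine, bound through P2. B4 carries O6, hydroxyl groups and C1, the ring carbon of a fluorophenyl group whose fluorine sits opposite C1. C1 already touches Pd3 at the start, though the drawing shows no bond between the two. Both geometries and energies were produced by a neural network potential, OrbMol v2.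

The forecaster read the ring through Pd3, O6, B4 and C1 as already assembled, with little reorganisation left to do. It pictured the electron-rich borate carbon sliding from boron onto the electrophilic metal, while the fluoroaryl group tilted and B4 relaxed toward a neutral trigonal acid still held through O6. It counted ring strain and the grip of P2 on the site across from it as resistance, yet judged that neutralising the charge in the gas phase drove the step strongly. That led it to a modest barrier, lower than for an aryl group that first had to approach the metal. It thought the end somewhat strained, with the aryl groups side by side and the neutral boric acid weakly held opposite C5. Even so, a full metal-carbon bond and the loss of charge separation made it call the step clearly downhill. It placed the saddle point early to middling, with the new bond well advanced and the old one only partly stretched.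

Values are gas-phase electronic energy, measured from the starting form, except where stated. The step has a barrier of 7.1 kcal/mol in electronic energy. One initial conformer stands behind the barrier. The calculation also gives a barrier of 6.3 kcal/mol in free energy at 298 K, Grimme's treatment of low modes. The guess of 9.0 kcal/mol for the barrier in electronic energy came out 1.9 kcal/mol too high. The end lies 11.0 kcal/mol below the start in electronic energy, and in free energy at 298 K the end lies at -11.7 kcal/mol against the start. For the end minus the start in electronic energy the forecast stood at -20.0 kcal/mol, 9.0 kcal/mol too low. The profile also holds 18.1 kcal/mol in electronic energy for the reverse step.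

Now for the geometry. At the top Pd3-C1 is 2.16 Å; it is 2.32 Å at the outset and 2.05 Å at the finish. On the forming bond at the saddle point the forecaster said 2.20 Å, which is 0.04 Å too long. At the outset C1-B4 is 1.65 Å, at the top 1.97 Å. On the breaking bond at the transition state the forecaster offered 1.85 Å, which is 0.12 Å too short. At the top the four atoms on Pd3 pair off, C1 across from P2 and O6 across from C5. The angle P2-Pd3-C1 is 178° at the top and 174° at the finish. The angle C1-Pd3-O6 moves from 70° at the outset to 78° at the top and to 90° at the finish. Pd3-O6 runs from 2.12 Å at the outset to 2.14 Å at the top. The potential aims to copy ωB97M-V with def2-TZVPD. Pd3-P2 is 2.24 Å at the outset, 2.29 Å at the top and 2.36 Å at the finish. This is a single step of the cycle, from a complex treated as formed.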